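How far along its path does the saddle point of the step `CC(=O)[C:1]#[N+:7][O-:5].C[C:9]#[C:3]C=O>>CC(=O)[c:1]1[n:7][o:5][c:3](C=O)[c:9]1C` lie, and where does that place the step among the steps of its class?

Two bonds have to be made: C1-C9 and O5-C3. Three further bonds stay in place between the same atoms: N7-O5, C1-N7 and C9-C3. As drawn, from left to right, this step is a 1,3-dipolar cycloaddition of a nitrile oxide to an alkyne.

The nitrile oxide is `CC(=O)[C:1]#[N+:7][O-:5]`. Its reacting chain runs from C1 through N7 to O5. As drawn, C1 is triply bonded to N7, N7 carries a formal positive charge, and O5, the end of the chain, carries a formal negative charge. C1 bears an acetyl group, whose carbonyl carbon is bonded directly to C1. N7 and O5 bear no group at all.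

The alkyne is `C[C:9]#[C:3]C=O`. Its triple bond joins C9 to C3. C9 bears a methyl group. C3 bears a formyl group, whose carbonyl carbon is bonded directly to C3. A carbonyl group therefore stands next to a reacting carbon in each partner.

The product is `CC(=O)[c:1]1[n:7][o:5][c:3](C=O)[c:9]1C`, an isoxazole. Its five-membered ring runs C1, N7, O5, C3, C9 and back to C1, and the formal charges of the nitrile oxide are gone from the drawing. Every atom of the chain and of the alkyne unit stays bonded to its old neighbours, so the drawing shows no bond broken apart. C1-N7 and C9-C3, each drawn triple in the reactants, are now bonds of the ring.

The new bonds decide which groups become neighbours. C1-C9 joins the carbon bearing the acetyl group to the carbon bearing the methyl group, so these two groups stand on adjacent ring atoms in the product. O5-C3 joins the oxygen of the nitrile oxide to the carbon bearing the formyl group, so the formyl group stands on the ring atom next to O5.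

At the saddle point, the reacting atoms C1, N7, O5, C3 and C9 form a ring of five atoms.

At B3LYP-D3(BJ)/def2-SVP in the gas phase: electronic energies, counted from the complex of the two partners; a bond's progress is the share made of its change in Wiberg bond order between the path's two ends. 15.3 kcal/mol is the barrier, -77.5 kcal/mol the reaction energy. At the saddle point C1-C9 measures 2.19 Å (bond order 0.29) and O5-C3 measures 2.45 Å (bond order 0.15). There the two forming bonds have come 18% of their way on the mean; in its class, 118 steps computed alike, the median is 18% and eight of ten lie between 16% and 20%: this step lies inside that span. Of these steps the half with a reaction energy of -76.2 kcal/mol or under has its saddle points at a median of 17%, the other half at 19%: in this class the bonds have come less far at the saddle points of the more downhill steps; this step is of the more downhill half. Taken class by class, 87 classes computed alike: the classes' saddle points lie at a median of 27% in the third with the most downhill median reaction energies (-107.9 kcal/mol to -31.5 kcal/mol), 39% in the middle third, 51% in the third at the uphill end (-9.5 kcal/mol to +39.7 kcal/mol); this step's class, at -76.2 kcal/mol, belongs to the first third; for related steps textbooks know this direction, the more downhill the earlier the saddle point, as the Hammond postulate.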